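Start with what the forecaster could see, and what it could not. It had the two structures, the bonds that change, the level and the medium in front of it, and it had no number from the calculation at all. This is the reaction as drawn: `c1ccc([C:4]#[N+:2][S-:3])cc1.C[C:5]#[C:6]CO>>C[c:5]1[c:4](-c2ccccc2)[n:2][s:3][c:6]1CO`. The step drawn here, read from left to right, is a 1,3-dipolar cycloaddition of a nitrile sulfide to an alkyne. Partner A is `[S-:3][N+:2]#[C:4]c1ccccc1`, which bears N2, S3 and C4, and partner B is `C[C:5]#[C:6]CO`, which bears C5 and C6.

What can you read off those drawings? Each partner brings one triple bond, C4-N2 in partner A and C5-C6 in partner B. In partner A, N2 bears a formal positive charge and S3 a formal negative one. Two bonds form, C4-C5 and S3-C6. The product holds a five-membered ring. C4 carries the phenyl ring, C5 the methyl group and C6 the hydroxymethyl group.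

So what would you reason from there? The forecaster pictured sulfur as a large, soft, polarizable end of the dipole. It expected the S3-C6 bond to develop from a long distance. The forecaster argued that the phenyl group on C4 would delocalize the developing charge, and it expected a tighter bond from C4 to C5. The forecaster assumed that the methyl group on C5 would favour the carbon-carbon contact at that end. The forecaster judged the step strongly exothermic, so it expected an early transition state with bond lengths still distant from their product values. The forecaster reasoned that the main cost of the barrier from the complex would be the bending of the two linear fragments.

Now to the calculation. Where do the two ends stand at the saddle point? Take the carbon end: the optimised structure has a C4-C5 distance of 2.32 Å at the transition state, and the forecast of 2.25 Å for C4-C5 proved 0.07 Å too short, which counts as a hit. Now the sulfur end. The saddle point shows an S3-C6 distance of 2.68 Å. The forecast of 2.60 Å for S3-C6 proved 0.08 Å too short, which counts as a hit.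

How far have the two ends travelled by then? By bond order is meant the Wiberg bond order in the IAO basis, at B3LYP-D3(BJ)/def2-SVP. At the saddle point you find a C4-C5 bond order of 0.23 at the transition state and an S3-C6 bond order of 0.23. The triple bonds of the two partners stand at a C4-N2 bond order of 2.17 and a C5-C6 bond order of 2.52. The product end of the path has a C4-C5 distance of 1.45 Å at the product end of the path and an S3-C6 distance of 1.73 Å. C4-C5 has made 19% of its change in bond order at the transition state, and S3-C6 has made 20% of its change in bond order. The blind forecast that the transition state would be early holds: the transition state is early.

Which pair of frontier orbitals stands closer? The gap from the HOMO of partner B to the LUMO of partner A at B3LYP-D3(BJ)/def2-SVP, 5.0 eV, is smaller than the gap from the HOMO of partner A to the LUMO of partner B at B3LYP-D3(BJ)/def2-SVP, 6.4 eV.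

Energies come next, and you need their convention. The level is ωB97M-V/def2-TZVP//B3LYP-D3(BJ)/def2-SVP in the gas phase, the energies are given in electronic energy and a barrier is counted from the complex of the two partners, unless something else is named. What do the partners pay to reach the geometry of the saddle point? The electronic distortion energy of partner B at B3LYP-D3(BJ)/def2-SVP in the gas phase, 10.8 kcal/mol, is smaller than that of partner A, 14.9 kcal/mol. Against that stands an electronic interaction energy of -16.8 kcal/mol between the two distorted partners at the transition state at B3LYP-D3(BJ)/def2-SVP in the gas phase. The 14.9 kcal/mol of electronic energy to distort partner A, the 10.8 kcal/mol of electronic energy to distort partner B and the electronic interaction energy of -16.8 kcal/mol between them add up to the barrier of 8.9 kcal/mol in electronic energy above the separated molecules at B3LYP-D3(BJ)/def2-SVP in the gas phase.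

And if a continuum surrounds the molecules? At B3LYP-D3(BJ)/def2-SVP, in electronic energy, the SMD (solvation model based on density) continuum model of acetonitrile in place of the gas phase raises the barrier, counted from the separated molecules, by 3.2 kcal/mol. At B3LYP-D3(BJ)/def2-SVP, in electronic energy, the SMD (solvation model based on density) continuum model of toluene in place of the gas phase raises the barrier, counted from the separated molecules, by 2.8 kcal/mol.

So how high is the step itself? The calculation gives a 21.5 kcal/mol barrier above the complex of the two partners, in electronic energy at ωB97M-V/def2-TZVP//B3LYP-D3(BJ)/def2-SVP in the gas phase. The blind forecast of 16.0 kcal/mol for the barrier in electronic energy above the complex of the two partners at ωB97M-V/def2-TZVP//B3LYP-D3(BJ)/def2-SVP in the gas phase proved 5.5 kcal/mol too low.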